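`CC(=O)[N-:5]/[N+:3](C)=[N:4]/C.N#CC[CH:2]=[CH2:1]`

The bonds I have to make are N4-C2 and N5-C1, and I read them off `CC(=O)[N-:5]/[N+:3](C)=[N:4]/C.N#CC[CH:2]=[CH2:1]>>CC(=O)[N:5]1[N:3](C)[N:4](C)[C@H:2](CC#N)[CH2:1]1`. Nothing in that drawing breaks outright. N4-N3 drops to a single bond. C2-C1 drops to a single bond. As drawn, from left to right, this step is a 1,3-dipolar cycloaddition of an azimine to an alkene. The product is a five-membered ring. N5 keeps its acetyl group, N3 and N4 keep their methyl groups, and C2 keeps its cyanomethyl group. The saddle point in the calculation has the exo shape.

Now I want one thing: how high is this barrier? That question splits at once. Which kind of energy do I quote? What happens to the figure when I change the kind of energy? What happens when I change the level of theory? What does a continuum medium do to it? I fix my reference before I answer. Unless something else is named, barriers are counted from the separated molecules and given in electronic energy, in the gas phase, at ωB97M-V/def2-TZVP//B3LYP-D3(BJ)/def2-SVP. My starting figure is a barrier of 10.7 kcal/mol at ωB97M-V/def2-TZVP//B3LYP-D3(BJ)/def2-SVP in the gas phase, in electronic energy, above the separated molecules.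

I walk through the kinds of energy in order. Zero-point energy is the vibrational energy a molecule keeps in its lowest vibrational state. With it included, I write down a barrier of 12.5 kcal/mol at ωB97M-V/def2-TZVP//B3LYP-D3(BJ)/def2-SVP in the gas phase, in electronic energy with zero-point energy, above the separated molecules. For the same move, going from electronic energy to electronic energy with zero-point energy at B3LYP-D3(BJ)/def2-SVP in the gas phase raises the barrier, counted from the separated molecules, by 1.8 kcal/mol.

Next I write down a barrier of 11.6 kcal/mol at ωB97M-V/def2-TZVP//B3LYP-D3(BJ)/def2-SVP in the gas phase, in enthalpy, above the separated molecules. For that move, going from electronic energy to enthalpy at B3LYP-D3(BJ)/def2-SVP in the gas phase moves the barrier, counted from the separated molecules, by 0.9 kcal/mol: the two values count as about the same.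

The harmonic treatment gives a barrier of 26.5 kcal/mol at ωB97M-V/def2-TZVP//B3LYP-D3(BJ)/def2-SVP in the gas phase, in free energy (harmonic, 1 atm), above the separated molecules. For that move, going from electronic energy to free energy (harmonic, 1 atm) at B3LYP-D3(BJ)/def2-SVP in the gas phase raises the barrier, counted from the separated molecules, by 15.8 kcal/mol. I change the treatment of the low modes and write down a barrier of 26.6 kcal/mol at ωB97M-V/def2-TZVP//B3LYP-D3(BJ)/def2-SVP in the gas phase, in free energy (low modes after Grimme, 1 atm), above the separated molecules. I go back to the harmonic treatment and change the standard state, which gives a barrier of 24.6 kcal/mol at ωB97M-V/def2-TZVP//B3LYP-D3(BJ)/def2-SVP in the gas phase, in free energy (harmonic, 1 M), above the separated molecules. With both changes made, I reach a barrier of 24.8 kcal/mol at ωB97M-V/def2-TZVP//B3LYP-D3(BJ)/def2-SVP in the gas phase, in free energy (low modes after Grimme, 1 M), above the separated molecules.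

The kinds are done. I return to my starting figure and change the level. Level after level on the same structures (the saddle point and the minima on both sides, from B3LYP-D3(BJ)/def2-SVP), the barrier in electronic energy above the separated molecules in the gas phase reads 3.5 kcal/mol at B3LYP-D3(BJ)/def2-SVP, 5.9 kcal/mol at M06-2X/6-31G(d), 2.3 kcal/mol at PBE0-D3(BJ)/def2-SVP, 9.2 kcal/mol at ωB97X-D/6-311+G(d,p) and 10.7 kcal/mol at ωB97M-V/def2-TZVP. Each shift now starts from the level of the geometry. In electronic energy in the gas phase, the change from B3LYP-D3(BJ)/def2-SVP to M06-2X/6-31G(d)//B3LYP-D3(BJ)/def2-SVP raises the barrier, counted from the separated molecules, by 2.4 kcal/mol. In electronic energy in the gas phase, the change from B3LYP-D3(BJ)/def2-SVP to PBE0-D3(BJ)/def2-SVP//B3LYP-D3(BJ)/def2-SVP lowers the barrier, counted from the separated molecules, by 1.2 kcal/mol. In electronic energy in the gas phase, the change from B3LYP-D3(BJ)/def2-SVP to ωB97X-D/6-311+G(d,p)//B3LYP-D3(BJ)/def2-SVP raises the barrier, counted from the separated molecules, by 5.7 kcal/mol.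

The media come last. I take one medium under two continuum models. The barrier, counted from the separated molecules, rises by 4.7 kcal/mol on the way from the gas phase into a conductor-like polarizable continuum model of acetonitrile, at B3LYP-D3(BJ)/def2-SVP, in electronic energy. The barrier, counted from the separated molecules, rises by 4.0 kcal/mol on the way from the gas phase into the SMD (solvation model based on density) continuum model of acetonitrile, at B3LYP-D3(BJ)/def2-SVP, in electronic energy. Then I take the other medium under the same two models. The barrier, counted from the separated molecules, rises by 2.6 kcal/mol on the way from the gas phase into a conductor-like polarizable continuum model of toluene, at B3LYP-D3(BJ)/def2-SVP, in electronic energy. The barrier, counted from the separated molecules, rises by 1.5 kcal/mol on the way from the gas phase into the SMD (solvation model based on density) continuum model of toluene, at B3LYP-D3(BJ)/def2-SVP, in electronic energy.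

That leaves the end of the path. The step has a -28.0 kcal/mol reaction energy at B3LYP-D3(BJ)/def2-SVP in the gas phase, in electronic energy, between the minima at the two ends of the path. It shows a -32.1 kcal/mol reaction energy at ωB97M-V/def2-TZVP//B3LYP-D3(BJ)/def2-SVP in the gas phase, in electronic energy, between the minima at the two ends of the path.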